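Look first at what the drawing alone tells you. The reactant `C1[N:6]([CH:3]2CC2)[CH2:4]1` is an aziridine whose nitrogen N6 carries a cyclopropyl ring through C3. On one side of N6 sits C3 with its hydrogen H3, on the other the aziridine carbon C4 with its hydrogen H4. Which bonds have to change? C3-H3 breaks, C4-H4 breaks, and H3-H4 forms, so dihydrogen leaves. What remains is drawn as `C1[N+:6](=[C:3]2CC2)[CH-:4]1`, with a positive formal charge on N6, a negative one on C4, and C3-N6 rises to a double bond. The reacting atoms H4, C4, N6, C3 and H3 make a ring of five.

What would you expect from that picture? The forecaster reasoned that H3 should depart as a hydride, helped by the nitrogen lone pair feeding into the orbital that empties on C3, while removal of H4 should pile negative charge on C4 with only the neighbouring nitrogen to steady it, and that nitrogen should turn positive only once the C3 side has moved. The forecaster therefore expected the bond at C3 to be the more stretched of the two breaking bonds at the saddle point. With no catalyst or second molecule to help and a charge-separated product, the forecaster also expected a very high barrier.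

Now to the geometry, optimised at B3LYP-D3(BJ)/def2-SVP in the gas phase. The saddle point shows H3-H4 at 0.86 Å and C4-H4 at 1.87 Å and C3-H3 at 1.95 Å at the transition state. How do the two guessed distances stand? For the aziridine side, the forecast of 1.42 Å for C4-H4 came out 0.45 Å too short. For the cyclopropyl side, the forecast of 1.58 Å for C3-H3 came out 0.37 Å too short.

Is one hydrogen running in front of the other? By bond order, C4-H4 has come 80% of the way from its reactant to its product Wiberg bond order, and C3-H3 has come 81% of the way from its reactant to its product Wiberg bond order. On the sequence: the blind forecast that C3-H3 would be further along than C4-H4 at the transition state does not hold: at the transition state C3-H3 and C4-H4 are about equally far along. Over the whole route, along the path C3-H3 and C4-H4 change together.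

What does N6 do meanwhile? The calculation gives C3-N6 with a Wiberg bond order (IAO basis) of 1.33 at the transition state.

And where does the saddle point lie between the two ends? At this level the transition state is late.

Only now ask about the price. This level of theory gives a barrier of 90.3 kcal/mol in electronic energy above the minimum at the reactant end of the path, and the step ends at a reaction energy of 83.5 kcal/mol in electronic energy. On the height of the climb: the forecast of 105.0 kcal/mol for the barrier in electronic energy came out 14.7 kcal/mol too high. On the same geometries the more reliable ωB97M-V/def2-TZVP gives this step a barrier of 100.3 kcal/mol and a reaction energy of +93.1 kcal/mol.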